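`C[C:2]([CH3:7])=[CH:9][CH-:8][N+:3]#[C:6]C#N>>C[C:2](=[CH2:7])/[CH:9]=[CH:8]\[N:3]=[CH:6]\C#N` and `C[C:2]([CH3:7])=[CH:9][CH-:8][N+:3]#[C:6]c1ccc(Br)cc1>>C[C:2](=[CH2:7])/[CH:9]=[CH:8]\[N:3]=[CH:6]\c1ccc(Br)cc1`

One class holds both reactions shown: taken from left to right as drawn, either one is a [1,6] shift of hydrogen from a methyl group, cis to the dipole on the far carbon of the vinyl group, to the nitrile carbon of a C-vinyl nitrile ylide, giving a 2-azatriene.

Both reactions share one reacting chain: C7, a methyl carbon bearing H7, stands on C2 beside another methyl group; C2 is joined by a double bond to C9, C9 is bonded to C8, C8 to N3, and N3 by a triple bond to C6. On the left-hand side of each reaction stands one molecule with a negative formal charge on C8 and a positive formal charge on N3. On the right-hand side stands one molecule with no formal charges. The right-hand side has a new bond, H7-C6, and H7-C7 is lost. C7-C2 rises to a double bond, C9-C8 rises to a double bond, and C2-C9 drops to a single bond. The triple bond at C6 is a double bond on the right-hand side. The one group that is changed is the group on C6: a cyano group in the cyano member, a 4-bromophenyl group in the 4-bromophenyl member. On the left-hand side this group sits on C6, an atom whose bonds change, at the opposite end of the chain from C7. On the right-hand side it sits on the same atom, which also carries H7. In the 4-bromophenyl member, the bromine stands on the ring carbon opposite the one bonded to C6.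

Both reaction energies are defined alike: the difference between the reactant and the product, each at its lowest located minimum, with the left-hand side subtracted; the four reaction energies are electronic energies, computed at B3LYP-D3(BJ)/def2-SVP; reactants and products keep their gas-phase structures, and the solvent model is applied to these in a single-point calculation; two reaction energies within 1.0 kcal/mol of each other are too close to call; otherwise the more negative one is named as the lower.

Taken in the gas phase, the reaction energy is -21.4 kcal/mol in the cyano member's case and -25.0 kcal/mol in the 4-bromophenyl member's, so that the 4-bromophenyl member lies 3.6 kcal/mol lower.

The cyano member has a reaction energy of -21.3 kcal/mol in a conductor-like polarizable continuum model of toluene, the 4-bromophenyl member one of -24.7 kcal/mol: a difference of 3.4 kcal/mol, and the 4-bromophenyl member lies lower.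

The difference, the 4-bromophenyl member's reaction energy less the cyano member's, is what a formal exchange would cost or give: the 4-bromophenyl member's reaction forwards together with the cyano member's backwards.

On going from the gas phase to the conductor-like model of toluene the reaction energy of the cyano member shifts by +0.1 kcal/mol, the one of the 4-bromophenyl member by +0.3 kcal/mol; that takes the difference from -3.6 kcal/mol to -3.4 kcal/mol: a change of 0.2 kcal/mol.

Within the class (123 counted pairs from 113 reactions), this change of medium shifts a reaction energy by 0.2 kcal/mol and the difference within a pair by 0.2 kcal/mol, median sizes; in eight pairs out of ten the difference changes by at most 0.3 kcal/mol; 88 pairs can be ranked in the gas phase, and in the conductor-like model of toluene the ranking is unchanged in 82, reversed in none and lost, as too close, in 6; this pair is one of the pairs counted for the class.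

On a further pair from this class, the difference in the conductor-like model of toluene can be put equal to the one in the gas phase, a rule that is off by 0.3 kcal/mol or less eight times out of ten; the lower member stays the lower in 82 of 88 pairs that can be ranked; for a single reaction energy the median shift, 0.2 kcal/mol, is not above the 0.2 kcal/mol by which a difference changes; the 0.3 kcal/mol reflects how the differences scatter, not how accurate the continuum model is.

The rule, applied to this pair, misses by 0.2 kcal/mol, within the 0.3 kcal/mol allowed; in the gas phase as in the conductor-like model of toluene, the lower reaction energy belongs to the 4-bromophenyl member.

How often such an estimate holds was counted on some computed cases of the class; for further cases it may hold less often.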